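A first thought comes from the drawing alone: `N#CC[CH2:8][CH2:9][O:1][CH:5]=[O:3]>>N#CC[CH:8]=[CH2:9].[O:1]=[CH:5][OH:3]`. The forecaster thought of a thermal elimination through a ring of six atoms. It pictured O3 reaching back for H8 on C8 and C9 letting go of O1 in the same motion.

What can be read off the drawing? The chain of the ester runs from the cyano group through a methylene carbon to C8 and on to C9. C9 is bound to O1, O1 is bound to C5, and C5 carries the carbonyl oxygen O3. H8 sits on C8. In the step H8-O3 forms, H8-C8 breaks and C9-O1 breaks. C8-C9 rises to a double bond, O1-C5 rises to a double bond and C5-O3 drops to a single bond. The two products are `C=CCC#N` and `O=CO`. 

As drawn, from left to right, this step is an ester pyrolysis (syn elimination of an acid from a carboxylic or carbonic ester).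

What would the substituents do? The forecaster judged that they would matter only mildly. It reasoned that the cyanomethyl group on C8 would pull electrons and make H8 slightly easier to transfer as a proton. It expected that group to offer nothing to a positive charge at C9.

How costly should the climb be? The forecaster reasoned that a strong carbon-hydrogen bond and a carbon-oxygen bond would both have to loosen substantially before the new bonds could repay the cost. It expected the barrier to come from that loosening.

What should the saddle point look like? The forecaster expected the carbon-oxygen bond to be clearly stretched and the carbon-hydrogen bond to be extended. It pictured H8 roughly midway to O3. It reasoned that every bond change would be partial and none complete, so that the transition state should sit centrally along the path.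

Now to the calculation, and to the bond between C8 and H8. The optimised ester has H8-C8 at 1.10 Å at the reactant end of the path, and the saddle point has H8-C8 at 1.35 Å at the transition state. The forecast of 1.36 Å for H8-C8 was 0.01 Å too long, which counts as a hit. Toward O3 the saddle point has H8-O3 at 1.27 Å, and the acid has H8-O3 at 0.98 Å at the product end of the path.

How long is the bond that holds the ester oxygen? The ester has C9-O1 at 1.44 Å at the reactant end of the path, and the saddle point shows C9-O1 at 1.98 Å at the transition state. The forecast of 2.00 Å for C9-O1 was 0.02 Å too long, which counts as a hit.

Bond orders are Wiberg bond orders in the IAO basis and charges are IAO charges, at B3LYP-D3(BJ)/def2-SVP. How far has each bond come at the saddle point? The three bonds that form or break carry a bond order of 0.40 for H8-O3 at the transition state, a bond order of 0.43 for H8-C8 and a bond order of 0.38 for C9-O1. Inside the ring the saddle point also has a bond order of 1.36 for C8-C9, a bond order of 1.50 for O1-C5 and a bond order of 1.43 for C5-O3. H8-O3 stands at 50% of its change in bond order; H8-C8 stands at 56% of its change in bond order; C9-O1 stands at 58% of its change in bond order. The three forming and breaking bonds have made 55% of their change in bond order on average, and the step has a synchronicity of 0.96 at the transition state. C9-O1 and H8-C8 are about equally far along at the transition state. As to the place of the saddle point along the path, the blind forecast that the transition state would be central holds: the transition state is central.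

What do the atoms of the ring carry? The migrating hydrogen starts with a charge of 0.15 e on H8 at the reactant end of the path and shows a charge of 0.28 e on H8 at the transition state. The departing oxygen starts with a charge of -0.34 e on O1 at the reactant end of the path and shows a charge of -0.44 e on O1 at the transition state. The carbonyl oxygen starts with a charge of -0.43 e on O3 at the reactant end of the path and shows a charge of -0.46 e on O3 at the transition state.

Which motion carries the atoms across the saddle point? The structure there has a single imaginary frequency of 1555i cm-1 and an angle H8-C8-C9-O1 of -11° at the transition state. Of the stretching of the three forming and breaking bonds in the imaginary mode, H8-C8 makes up 50%. Of the stretching of the three forming and breaking bonds in the imaginary mode, H8-O3 makes up 49%. Of the stretching of the three forming and breaking bonds in the imaginary mode, C9-O1 makes up 1%.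

What remains is the energy. For this, the level is ωB97M-V/def2-TZVP//B3LYP-D3(BJ)/def2-SVP in the gas phase and the energies are given in free energy (low modes after Grimme, 1 M), unless something else is named; a barrier is counted from the minimum at the reactant end of the path. The step as a whole has a reaction energy in free energy (low modes after Grimme, 1 M) between the minima at the two ends of the path at ωB97M-V/def2-TZVP//B3LYP-D3(BJ)/def2-SVP in the gas phase that comes to 10.1 kcal/mol. The climb to the saddle point comes out as a barrier of 49.0 kcal/mol in free energy (low modes after Grimme, 1 M) above the minimum at the reactant end of the path at ωB97M-V/def2-TZVP//B3LYP-D3(BJ)/def2-SVP in the gas phase. The blind forecast of 46.0 kcal/mol for the barrier in free energy (low modes after Grimme, 1 M) above the minimum at the reactant end of the path at ωB97M-V/def2-TZVP//B3LYP-D3(BJ)/def2-SVP in the gas phase was 3.0 kcal/mol too low.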